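Which bonds form or break in `CN=[C:10]=[N:12][C:9](C)=[C:13]=O>>C/N=[c:10]1\[c:13](=O)[c:9](C)[n:12]1`? This is the first reaction. One bond forms, C13-C10, and none breaks. The new bond joins the two ends of a chain of four atoms, C10, N12, C9 and C13. At the transition state the reacting atoms form a ring of four atoms.

What is the molecule that goes in? The reactant `CN=[C:10]=[N:12][C:9](C)=[C:13]=O` is an open chain that holds two cumulated units. At one end a methyl group sits on a nitrogen that is doubly bonded to C10, and C10 is doubly bonded to N12 in turn: a carbodiimide. N12 is singly bonded to C9. C9 bears a methyl group and is doubly bonded to C13, and C13 is doubly bonded to oxygen: a ketene. The atoms that become joined are C10, the middle carbon of the carbodiimide, and C13, the carbonyl carbon of the ketene.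

What else changes around the new bond? C13-C9 drops to a single bond. C9-N12 rises to a double bond. C10-N12 drops to a single bond.

What is there at the end that was absent at the start? The product `C/N=[c:10]1\[c:13](=O)[c:9](C)[n:12]1` is a four-membered ring of three carbons and one nitrogen. C10 keeps its double bond to the methyl-bearing nitrogen, C13 keeps its double bond to oxygen, and C9 keeps its methyl group. Both of these double bonds now point out of a ring, and both cumulated units are gone.

Which bonds form or break in `C[C@H:6]1O[CH-:7][NH+:3]=[N:1]1>>C[C:6]1=[N:1][NH:3][CH2:7]O1`? This is the second reaction. One bond forms, C7-H6, and one breaks, C6-H6. A hydrogen atom moves from one ring carbon to another.

What is the molecule that goes in here? The reactant `C[C@H:6]1O[CH-:7][NH+:3]=[N:1]1` is a five-membered ring made of C6, an oxygen, C7, N3 and N1. C6 bears a methyl group and H6 and is drawn with a defined configuration. C7 stands between the oxygen and N3, carries one hydrogen and has a negative formal charge. N3 carries a hydrogen and a positive formal charge and is drawn doubly bonded to N1. N1 closes the ring to C6. Both C6 and C7 are neighbours of the ring oxygen.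

What is there at the end? C6-N1 rises to a double bond. The product `C[C:6]1=[N:1][NH:3][CH2:7]O1` has the same five ring atoms and is drawn free of formal charges. C7 is now a methylene group, C6 has given up its hydrogen and its configuration mark, and the bond between the two nitrogens is drawn single.

Where are the two reactions alike, read off the drawings? Each turns one molecule into an isomer of itself. Each molecule holds carbon, nitrogen and oxygen and bears a methyl group on a reacting carbon. Each product contains a ring with a carbon-nitrogen double bond in it.

Where are they unlike? The first reaction closes a ring from an open chain, while the second reaction keeps a ring that is there from the start. The first reaction is drawn free of formal charges on both sides, while the second reaction begins with a pair of opposite charges and ends with none. The new bond of the first reaction joins two carbons, and that of the second reaction joins a carbon and a hydrogen.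

On which point of the count do the two differ, and in what are they alike? One or more of the bonds that form or break in the second reaction end at a hydrogen atom, in the first reaction none does; both start from one molecule and end as one.

How high is each barrier in each kind of energy? Each barrier is counted from the minimum at the reactant end of the path; all stand at ωB97M-V/def2-TZVP on geometries from B3LYP-D3(BJ)/def2-SVP in the gas phase. Zero-point and thermal terms come from the frequencies at B3LYP-D3(BJ)/def2-SVP, at 298.15 K. From electronic energy to free energy, the first reaction's barrier in kcal/mol reads 30.9, 29.4 (zero-point energy added), 29.0 (enthalpy), 30.4 (free energy, harmonic, 1 atm), 30.0 (free energy, low modes after Grimme, 1 M). From electronic energy to free energy, the second reaction's barrier in kcal/mol reads 31.2, 28.8 (zero-point energy added), 28.4 (enthalpy), 29.3 (free energy, harmonic, 1 atm), 29.2 (free energy, low modes after Grimme, 1 M).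

What does zero-point energy do to each barrier? In the calculation, adding zero-point energy moves the second reaction's barrier by -2.4 kcal/mol and the first reaction's by -1.5 kcal/mol: the second reaction's step is the lower by 0.9 kcal/mol.

And the step from enthalpy to free energy? From enthalpy to free energy (harmonic, 1 atm) the first reaction's barrier shifts by +1.4 kcal/mol and the second's by +0.9 kcal/mol: the two steps are about the same.

Where does each zero-point step stand among other computed reactions of its own kind? Among its fellows, the first reaction's zero-point step, -1.5 kcal/mol, lies between the first and the last tenth of the 4,051 computed reactions from one molecule with no hydrogen among the atoms whose bonds form or break: median -1.8 kcal/mol, first and last tenth -3.3 kcal/mol and -0.8 kcal/mol. Likewise, the second reaction's zero-point step, -2.4 kcal/mol, lies above the last tenth of the 2,900 computed reactions from one molecule with a hydrogen among the atoms whose bonds form or break: median -3.7 kcal/mol, first and last tenth -5.5 kcal/mol and -2.6 kcal/mol.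

What does the change of standard state do? Moving the standard state from 1 atm to 1 M leaves both free-energy barriers as they are: in each reaction one species goes in and one saddle point comes out.

In which order do the two barriers stand at the start and at the end of the five kinds of energy? In electronic energy the two barriers lie within 1.0 kcal/mol of each other; in free energy (low modes after Grimme, 1 M) the first reaction's is the higher by 0.8 kcal/mol.

How does the zero-point step of this pair stand beside other pairs of the kind? Here the zero-point step is the lower where a hydrogen is among the atoms whose bonds form or break, as in 81 of 100 pairs of this kind.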